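Let's begin at the reactant end of the path, with the whole step in front of you: `[CH:1]#[N+:9][NH-:5].CC(C)C[CH:8]=[C:6](C)C>>CC(C)C[C@@H:8]1[NH:5][N:9]=[CH:1][C:6]1(C)C`. Take the small molecule on the left, `[CH:1]#[N+:9][NH-:5]`. C1 carries one hydrogen and a triple bond to N9. N9 carries the formal positive charge. It is joined to N5, which has one hydrogen and the formal negative charge. So you have a chain of three heavy atoms, C1, N9 and N5, with a carbon at one terminus and a nitrogen at the other. Now the second molecule, `C[C:6](C)=[CH:8]CC(C)C`. Its double bond runs between C8 and C6. C6 bears two methyl groups, and C8 bears one hydrogen and an isobutyl group. Now read the right side, `CC(C)C[C@@H:8]1[NH:5][N:9]=[CH:1][C:6]1(C)C`. Two bonds form, C1-C6 and N5-C8. The product holds a five-membered ring of C1, C6, C8, N5 and N9. Count the atoms of that ring and you get three from the first molecule and two from the second: C1, N9 and N5 on one side, C6 and C8 on the other. C6-C8 drops to a single bond. C1-N9 is drawn as a double bond on the right and as a triple bond on the left. C6 now has four carbon neighbours: C1, C8 and its two methyl groups. The methyl groups on C6 and the isobutyl group on C8 stay as they are, and N5 and C1 each keep their hydrogen. Keep those labels in front of you.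

The step drawn here, read from left to right, is a 1,3-dipolar cycloaddition of a nitrile imine to an alkene.

Get the conventions straight now. For everything that comes next, energies are given in electronic energy at B3LYP-D3(BJ)/def2-SVP in the gas phase and a barrier is counted from the complex of the two partners, unless something else is named. Charges are IAO charges and bond orders are Wiberg bond orders in the IAO basis.

How far apart do C1 and C6 stand, and N5 and C8, on the climb? The point at 25% of the stretch of the path in which the bonds change has an electronic energy at B3LYP-D3(BJ)/def2-SVP in the gas phase of 12.9 kcal/mol above the complex of the two partners, with 2.28 Å for C1-C6 (bond order 0.23), 2.54 Å for N5-C8 (0.17).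

Where does the transition state lie? The transition state lies at 29% of the stretch of the path in which the bonds change.

And how high is the barrier for making C1-C6 and N5-C8? The calculation gives a barrier of 13.1 kcal/mol at B3LYP-D3(BJ)/def2-SVP in the gas phase, in electronic energy, above the complex of the two partners. Right beside it stands a barrier of 14.9 kcal/mol at ωB97M-V/def2-TZVP//B3LYP-D3(BJ)/def2-SVP in the gas phase, in electronic energy, above the complex of the two partners.

Is this transition state early or late, counting C1-C6 and N5-C8? Early or late is judged here by the bond orders: on average the two forming bonds have come 25% of their way at the transition state (early under 40%, late over 60%), which makes it early; the place on the way, in per cent of the stretch, is a second measure. Along the path the bonds change in one stage.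

Past the transition state, keep your eye on C1, C6, N5 and C8. At the next stop, the point at 99% of the stretch of the path in which the bonds change has an electronic energy at B3LYP-D3(BJ)/def2-SVP in the gas phase of 41.9 kcal/mol below the complex of the two partners, with 1.54 Å for C1-C6 (bond order 0.96), 1.72 Å for N5-C8 (0.88). At 99% of that stretch the path is not yet at its end: the energy there lies 13.2 kcal/mol above the minimum at the product end of the path. The step comes with a -55.1 kcal/mol reaction energy at B3LYP-D3(BJ)/def2-SVP in the gas phase, in electronic energy, between the minima at the two ends of the path.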